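`CO[CH:9](OC)[C:2](=[O:5])[N-:4][Cl:1]`

A: C9 carries a hydrogen and two methoxy groups and is bonded to the carbonyl carbon C2. C2 also holds O5 and N4. N4 bears the formal negative charge and the chlorine Cl1.

B: Write the step out in full.

A: Here it is as drawn: `CO[CH:9](OC)[C:2](=[O:5])[N-:4][Cl:1]>>CO[CH:9](OC)[N:4]=[C:2]=[O:5].[Cl-:1]`

B: What kind of step is that?

A: As drawn, from left to right, this step is a Hofmann rearrangement of an N-haloamide anion to an isocyanate and a halide ion.

B: Which bonds change?

A: C9-N4 forms, while C9-C2 and N4-Cl1 break. C2-N4 rises to a double bond. On the right, N4 sits on C9, C2 stands between N4 and O5, and chloride is free.

B: What would one expect from the structures alone?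

A: The forecaster reasoned that both methoxy oxygens would donate into C9 as it bridges C2 and N4. It expected C9 to be a much better migrating group than a plain alkyl carbon. That should bring the barrier below that of a simple alkyl amide. The forecaster reasoned that O5 would accept the charge on the former amide fragment. It expected the medium to stabilise the charge-separated transition state.

B: And the energy of the whole step?

A: The forecaster reasoned that a weak nitrogen-chlorine bond would give way to a strong carbon-nitrogen bond. It expected the charge to end on a well-solvated chloride. The lost carbon-carbon bond should be more than repaid, and the step should run downhill.

B: How high is the climb, then?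

A: Unless something else is named, an energy here is an electronic energy at ωB97M-V/def2-TZVP on geometries from B3LYP-D3(BJ)/ma-def2-SVP (with p functions on hydrogen) in a conductor-like polarizable continuum model of water, and a barrier is counted from the reactant at its lowest located minimum; the geometries were optimised in that medium too. The calculation arrives at a barrier of 22.7 kcal/mol in electronic energy above the reactant at its lowest located minimum at ωB97M-V/def2-TZVP//B3LYP-D3(BJ)/ma-def2-SVP (with p functions on hydrogen) in a conductor-like polarizable continuum model of water. The blind forecast of 22.0 kcal/mol for the barrier in electronic energy above the reactant at its lowest located minimum at ωB97M-V/def2-TZVP//B3LYP-D3(BJ)/ma-def2-SVP (with p functions on hydrogen) in a conductor-like polarizable continuum model of water was 0.7 kcal/mol too low, which counts as a hit.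

B: From where else can the count start?

A: Counting along the path yields a barrier of 21.0 kcal/mol in electronic energy above the minimum at the reactant end of the path at ωB97M-V/def2-TZVP//B3LYP-D3(BJ)/ma-def2-SVP (with p functions on hydrogen) in a conductor-like polarizable continuum model of water.

B: And other levels on the same structures?

A: On the geometries optimised at B3LYP-D3(BJ)/ma-def2-SVP (with p functions on hydrogen), the saddle point's and those of the minima on both sides, the barrier in electronic energy above the reactant at its lowest located minimum in a conductor-like polarizable continuum model of water comes to 13.4 kcal/mol at B3LYP-D3(BJ)/ma-def2-SVP (with p functions on hydrogen), 22.3 kcal/mol at M06-2X/def2-TZVP, 19.1 kcal/mol at PBE0-D3(BJ)/def2-TZVP and 22.7 kcal/mol at ωB97M-V/def2-TZVP.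

B: Does the medium move the barrier?

A: Going from the gas phase to a conductor-like polarizable continuum model of dichloromethane at B3LYP-D3(BJ)/ma-def2-SVP (with p functions on hydrogen), both on the geometries optimised in a conductor-like polarizable continuum model of water, in electronic energy, moves the barrier, counted from the reactant at its lowest located minimum, by 0.7 kcal/mol, which counts as about the same.

B: Another medium?

A: Going from the gas phase to a conductor-like polarizable continuum model of acetonitrile at B3LYP-D3(BJ)/ma-def2-SVP (with p functions on hydrogen), both on the geometries optimised in a conductor-like polarizable continuum model of water, in electronic energy, moves the barrier, counted from the reactant at its lowest located minimum, by 0.9 kcal/mol, which counts as about the same.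

B: And the third?

A: Going from the gas phase to a conductor-like polarizable continuum model of water at B3LYP-D3(BJ)/ma-def2-SVP (with p functions on hydrogen), both on the geometries optimised in a conductor-like polarizable continuum model of water, in electronic energy, moves the barrier, counted from the reactant at its lowest located minimum, by 0.9 kcal/mol, which counts as about the same.

B: Where does the step lead?

A: The path ends with a -42.8 kcal/mol reaction energy in electronic energy between the minima at the two ends of the path at ωB97M-V/def2-TZVP//B3LYP-D3(BJ)/ma-def2-SVP (with p functions on hydrogen) in a conductor-like polarizable continuum model of water. Its two minima also show a -49.0 kcal/mol reaction energy in electronic energy between the minima at the two ends of the path at B3LYP-D3(BJ)/ma-def2-SVP (with p functions on hydrogen) in a conductor-like polarizable continuum model of water. The separated species come to a -39.5 kcal/mol reaction energy in electronic energy between the separate, relaxed molecules of the two sides at ωB97M-V/def2-TZVP//B3LYP-D3(BJ)/ma-def2-SVP (with p functions on hydrogen) in a conductor-like polarizable continuum model of water. The blind forecast of -40.0 kcal/mol for the reaction energy in electronic energy between the separate, relaxed molecules of the two sides at ωB97M-V/def2-TZVP//B3LYP-D3(BJ)/ma-def2-SVP (with p functions on hydrogen) in a conductor-like polarizable continuum model of water was 0.5 kcal/mol too low, which counts as a hit.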